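How far along its path does this reaction stand at the transition state, when two new bonds have to close a ring? I start from the drawing: `[CH:2]#[N+:4][S-:9].C/[CH:7]=[N:1]/C>>C[C@@H:7]1[CH:2]=[N:4][S:9][N:1]1C`. The step drawn here, read from left to right, is a 1,3-dipolar cycloaddition of a nitrile sulfide to an imine. This way round is computed here as a rival to the other one; whether partners of these two kinds take it in an experiment is not said here. I name the two molecules next. Partner A is `[CH:2]#[N+:4][S-:9]`, which bears C2, N4 and S9, and partner B is `C/[CH:7]=[N:1]/C`, which bears N1 and C7. Two terms need fixing before I go on: by bond order is meant the Wiberg bond order in the IAO basis, by charge the IAO charge, at B3LYP-D3(BJ)/def2-SVP.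

Now I read the atoms. In partner A, C2 carries one hydrogen and a triple bond to N4. N4 is formally positive, and S9, at the far end of the chain, is formally negative. In partner B, C7 carries a methyl group and a hydrogen, and it is doubly bonded to N1. N1 carries the other methyl group. The product ring has five atoms. Two bonds must form: C2-C7 and S9-N1. C7-N1 drops to a single bond. C2-N4 goes from triple to double as drawn. That settles the bookkeeping.

Which partner gives electrons to the other? I check the frontier orbitals. There are two possible pairings, with a gap of 6.1 eV from the HOMO of partner B to the LUMO of partner A at B3LYP-D3(BJ)/def2-SVP and a gap of 6.3 eV from the HOMO of partner A to the LUMO of partner B at B3LYP-D3(BJ)/def2-SVP. I leave that there and go to the saddle point itself, where the actual flow can be read.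

How long are the new bonds there? The optimised structure has lengths of 2.11 Å for C2-C7 and 2.59 Å for S9-N1 at the transition state. For comparison, the path ends with C2-C7 at 1.53 Å at the product end of the path and S9-N1 at 1.75 Å. Now the flow: partner A has given up 0.04 e of charge at the transition state.

Next I want the progress of each new bond. The bond order of S9-N1 at the transition state, 0.28, is smaller than that of C2-C7, 0.36. C2-C7 has made 37% of its change in bond order at the transition state, and S9-N1 has made 29% of its change in bond order. The pair of them shows a synchronicity of 0.87 at the transition state. What about the two bonds that were multiple at the start? The structure has a C2-N4 bond order of 2.13 at the transition state and a C7-N1 bond order of 1.59. That brings me back to my opening question. The transition state is early, and the path runs in one stage.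

Only the energy remains. Energies are given in electronic energy with zero-point energy at ωB97M-V/def2-TZVP//B3LYP-D3(BJ)/def2-SVP in the gas phase, unless something else is named, and a barrier is counted from the complex of the two partners. How high is the climb? The calculation finds a barrier of 20.0 kcal/mol in electronic energy with zero-point energy above the complex of the two partners at ωB97M-V/def2-TZVP//B3LYP-D3(BJ)/def2-SVP in the gas phase. Where does the step end? It ends with a reaction energy in electronic energy with zero-point energy between the minima at the two ends of the path at ωB97M-V/def2-TZVP//B3LYP-D3(BJ)/def2-SVP in the gas phase that comes to -31.9 kcal/mol.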